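What could the forecaster see, and what was hidden from it? It saw the two drawn structures, `C[O:9][C:5](=[O:1])[C:7](C)=[C:2](N)N` and `COC(N)(N)C(C)=C=O`, the list of bonds that change, and the method that was going to be used. It saw no energy, no length and no bond order.

What do the drawings alone say? The methoxy oxygen O9 sits on the ester carbon C5 in the starting molecule and on C2 in the product, beside the two amino groups. Between C5 and C2 stands C7, which carries a methyl group. So C2-O9 forms and C5-O9 breaks. C2-C7 drops to a single bond, C5-C7 rises to a double bond, and what remains at C5 is a ketene. The reacting atoms C5, C7, C2 and O9 make a ring of four.

How did the forecast go from there? The forecaster reasoned that a shift through a four-membered ring would be costly, with a poor orbital arrangement. It thought that the polarised skeleton could help somewhat by letting charge flow through C7 toward O1 as the ketene forms. A high barrier was therefore expected. The forecaster argued that the product gives up the conjugation of the starting molecule and should lie well above it. From this it inferred that the transition state would be late. It pictured O9 roughly midway between the two carbons but closer to C2, so that the breaking bond would be the longer of the two partial bonds.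

Where does O9 stand at the saddle point? The calculation gives C2-O9 at 1.79 Å and C5-O9 at 1.86 Å at the transition state. For reference, the ends of the path show C5-O9 measuring 1.38 Å at the reactant end of the path and C2-O9 measuring 1.46 Å at the product end of the path.

How far have the two bonds changed? A definition is needed here: by bond order is meant the Wiberg bond order in the IAO basis, by charge the IAO charge, at B3LYP-D3(BJ)/def2-SVP. The calculation gives a bond order of 0.48 for C2-O9 at the transition state and a bond order of 0.38 for C5-O9. As a measure of position, on average the two forming and breaking bonds stand at 59% of their change in bond order. What of the skeleton? It shows a bond order of 0.99 for C2-C7 and a bond order of 1.54 for C5-C7. On the course of the path, the path runs in two stages through a single transition state, with no minimum between them.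

How high is the climb, and counted from where? The convention comes before the number: the level is ωB97M-V/def2-TZVP//B3LYP-D3(BJ)/def2-SVP in the gas phase and the energies are given in electronic energy, unless something else is named; a barrier is counted from the minimum at the reactant end of the path. The calculation gives a barrier of 48.3 kcal/mol in electronic energy above the minimum at the reactant end of the path at ωB97M-V/def2-TZVP//B3LYP-D3(BJ)/def2-SVP in the gas phase. For the far end it gives a reaction energy of 34.0 kcal/mol in electronic energy between the minima at the two ends of the path at ωB97M-V/def2-TZVP//B3LYP-D3(BJ)/def2-SVP in the gas phase.

Now the items one at a time. On the barrier: the blind forecast of 49.0 kcal/mol for the barrier in electronic energy above the minimum at the reactant end of the path at ωB97M-V/def2-TZVP//B3LYP-D3(BJ)/def2-SVP in the gas phase came out 0.7 kcal/mol too high, which counts as a hit. On the new bond to C2: the blind forecast of 1.85 Å for C2-O9 at the transition state came out 0.06 Å too long, which counts as a hit. On the bond to C5: the forecast of 1.95 Å for C5-O9 came out 0.09 Å too long, which counts as a hit. On the position of the saddle point: the blind forecast that the transition state would be late does not hold: this is a central transition state.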